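`CC(C)(C)OC(=O)C[S:3][O:7][CH2:8][C:5]#[CH:1]`

In the reactant, sulfur S3 carries two groups: the oxygen O7 and a methylene that leads on to a tert-butyl ester group, as the reaction drawn here has it: `CC(C)(C)OC(=O)C[S:3][O:7][CH2:8][C:5]#[CH:1]>>CC(C)(C)OC(=O)C[S@@:3]([CH:1]=[C:5]=[CH2:8])=[O:7]`. The step drawn here, read from left to right, is a [2,3]-sigmatropic rearrangement of a propargylic sulfenate to an allenyl sulfoxide.

What lies along the chain beyond O7? O7 links S3 to C8, a methylene carbon with two hydrogens. C8 is bonded to C5, and C5 is joined by a triple bond to C1, the terminal alkyne carbon, which bears one hydrogen. S3 has a single bond to O7 and holds no bond to any carbon of the alkyne. Neither molecule contains a ring as drawn, and the two are isomers.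

Which parts stay out of the change? The methylene on S3 and the whole ester group keep their bonds, so the tert-butyl group and the carbonyl group stand apart from the reacting atoms.

Which bonds change? One bond forms and one breaks: C1-S3 forms, and C8-O7 breaks. Three other bonds change their order in the same step. C5-C8 rises to a double bond, O7-S3 rises to a double bond, and C1-C5 drops from a triple to a double bond.

What shape do the reacting atoms take at the saddle point? There S3, O7, C8, C5 and C1 form a ring of five atoms.

What is new in the product? S3 now bears C1 as well as its methylene, and O7 is drawn doubly bonded to it as a sulfoxide oxygen, which makes S3 a drawn stereocentre. C1, C5 and C8 form an allene, with one hydrogen on C1 and two on C8.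

On geometries from B3LYP-D3(BJ)/def2-SVP throughout: electronic energies in the gas phase, with barriers from the reactant at its lowest located minimum. From B3LYP-D3(BJ)/def2-SVP to B3LYP-D3(BJ)/def2-TZVP this step's barrier goes from 22.9 kcal/mol to 17.4 kcal/mol: by -5.5 kcal/mol. Among the 66 steps of its class computed alike the median move is -5.2 kcal/mol; between -6.0 kcal/mol and -4.3 kcal/mol lie eight of ten: this step lies inside that span. The barrier at B3LYP-D3(BJ)/def2-SVP with the class's median added came within 0.9 kcal/mol of the barrier at B3LYP-D3(BJ)/def2-TZVP in eight of ten or more of these steps: allow for as much on a next step of the class. On this step itself 22.9 kcal/mol with the median added gives 17.7 kcal/mol, 0.3 kcal/mol from the 17.4 kcal/mol at B3LYP-D3(BJ)/def2-TZVP: within that allowance; taken as it is, the barrier at B3LYP-D3(BJ)/def2-SVP misses that at B3LYP-D3(BJ)/def2-TZVP by 5.5 kcal/mol; this step is itself among the 66 steps counted.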